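`[CH:6]#[N+:3][S-:1].C[C:8](C)=[CH:5]c1cccnc1>>C[C:8]1(C)[CH:6]=[N:3][S:1][C@@H:5]1c1cccnc1`

`[CH:6]#[N+:3][S-:1].CN(C)C(=O)[CH:5]=[C:8](C)C>>CN(C)C(=O)[C@@H:5]1[S:1][N:3]=[CH:6][C:8]1(C)C`

Read from left to right, both reactions drawn here are of one class: each is a 1,3-dipolar cycloaddition of a nitrile sulfide to an alkene.

The one change between the two structures is the group on C5. In the 3-pyridyl member, C5 carries a pyridine ring, joined through the ring carbon at position three, counted from the ring nitrogen. In the dimethylcarbamoyl member, C5 carries a carbonyl group whose carbon is bonded to C5 and to a nitrogen with two methyl groups. The nitrile sulfide is the same molecule in both reactions: one hydrogen on C6, a triple bond from C6 to N3, and a single bond from N3 to S1, with a formal plus charge on N3 and a formal minus charge on S1. Each alkene has its double bond between C5 and C8, with one hydrogen on C5 and two methyl groups on C8. Two bonds form, C6-C8 and S1-C5, and none is drawn as breaking. C8-C5 drops to a single bond, and C6-N3 is drawn as a double bond in the product. The changed group sits directly on a reacting atom, C5, which takes the new bond to S1. Each product is a neutral five-membered ring. Its ring atoms run S1, N3, C6, C8 and C5, and the changed group stays on C5.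

The barriers are told in electronic energy, in the gas phase; two barriers that lie 1.0 kcal/mol or less apart count as too close to call; a barrier means, for both members, the height above the separated molecules; one set of geometries, from B3LYP-D3(BJ)/def2-SVP, serves both levels.

At B3LYP-D3(BJ)/def2-SVP, the 3-pyridyl member has a barrier of 6.2 kcal/mol and the dimethylcarbamoyl member one of 4.6 kcal/mol, a gap of 1.6 kcal/mol with the dimethylcarbamoyl member as the lower.

The 3-pyridyl member's barrier stands at 8.6 kcal/mol and the dimethylcarbamoyl member's at 7.4 kcal/mol at B3LYP-D3(BJ)/def2-TZVP; the gap is 1.2 kcal/mol, and the lower barrier is the dimethylcarbamoyl member's.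

With the change of level the 3-pyridyl member's barrier moves by +2.4 kcal/mol and the dimethylcarbamoyl member's by +2.8 kcal/mol; the dimethylcarbamoyl member's barrier less the 3-pyridyl member's makes a gap of -1.6 kcal/mol before the change and of -1.2 kcal/mol after, a move of 0.4 kcal/mol.

Among 522 counted pairs that 364 reactions of the class form, barriers move by 2.7 kcal/mol in the median, gaps by 0.4 kcal/mol, each taken without its sign; in eight of ten pairs the gap moves by 0.8 kcal/mol at most; of the 284 pairs whose gap is called at B3LYP-D3(BJ)/def2-SVP, the order is kept at B3LYP-D3(BJ)/def2-TZVP by 254, turned round by none and too close to call for 30; this pair is one of those counted.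

If a further pair of this class is in question, carry the gap over from B3LYP-D3(BJ)/def2-SVP to B3LYP-D3(BJ)/def2-TZVP unchanged and allow 0.8 kcal/mol, which covers eight cases of ten; a barrier by itself moves by 2.7 kcal/mol in the median, at least twice as far as a gap (0.4 kcal/mol); these numbers are on the change of level alone, not on how true either level is.

This pair's own move of the gap, 0.4 kcal/mol, lies within the 0.8 kcal/mol of eight in ten; and the order stands: the lower barrier is the dimethylcarbamoyl member's at B3LYP-D3(BJ)/def2-SVP and at B3LYP-D3(BJ)/def2-TZVP.

How often such an estimate holds was counted on some computed cases of the class; for further cases it may hold less often.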